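`C[C:6]#[CH:5].C1CCC([S:4][OH:9])C1>>C/[CH:6]=[CH:5]/[S@:4](C1CCCC1)=[O:9]`

`C[C:6]#[CH:5].c1cncc([S:4][OH:9])c1>>C/[CH:6]=[CH:5]/[S@@:4](c1cccnc1)=[O:9]`

The two reactions drawn here belong to one class: read from left to right, each is a syn addition of a sulfenic acid to an alkyne over five centres, giving the vinyl sulfoxide.

Both reactions start from the same alkyne, propyne, and the working end of the second molecule is also the same. In propyne, C5 is the terminal carbon, carrying one hydrogen, and C6 is the inner carbon, carrying the methyl group. The second molecule is a sulfenic acid in each case: sulfur S4 is bound to oxygen O9, and O9 carries the acidic hydrogen H9. Two bonds form and one breaks, the same in both: C6-H9 forms, C5-S4 forms, and O9-H9 breaks. C6-C5 is drawn triple in the alkyne and double in the product. The sulfur-oxygen bond is drawn single in the acid and double in the product. The one group changed sits directly on S4, an atom that gains a bond: a cyclopentyl group in the cyclopentyl member and a 3-pyridyl group in the 3-pyridyl member. The cyclopentyl group is a saturated ring of five carbons. The 3-pyridyl group is a pyridine ring of six atoms, with one carbon between the attachment carbon and the nitrogen. In each product, S4 carries O9, its ring group and C5, and C6 carries the former H9 and the methyl group.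

For either member a barrier is the height above the separated molecules; the level B3LYP-D3(BJ)/def2-SVP and the gas phase apply to every barrier here; one set of geometries, from B3LYP-D3(BJ)/def2-SVP, serves both kinds of energy, and the harmonic frequencies come from there too; a gap is called only where it is larger than 1.0 kcal/mol; to get the zero-point-corrected energy, the harmonic vibrations' zero-point energy is added to the electronic energy.

In electronic energy one finds a barrier of 11.1 kcal/mol for the cyclopentyl member and of 12.3 kcal/mol for the 3-pyridyl member: the cyclopentyl member has the lower barrier, by 1.2 kcal/mol.

The barriers in the zero-point-corrected energy are 9.9 kcal/mol for the cyclopentyl member and 10.8 kcal/mol for the 3-pyridyl member: 0.9 kcal/mol apart, and so too close to call.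

Going from electronic energy to the zero-point-corrected energy, the barrier of the cyclopentyl member moves by -1.2 kcal/mol, that of the 3-pyridyl member by -1.5 kcal/mol; with its sign, as the 3-pyridyl member's barrier less the cyclopentyl member's, the gap reads +1.2 kcal/mol and then +0.9 kcal/mol: a move of 0.3 kcal/mol.

With 270 pairs of 194 reactions of this class counted, the same change of the kind of energy moves a barrier by 1.3 kcal/mol in the median and a pair's gap by 0.2 kcal/mol, sizes without sign; eight of ten gaps move by 0.4 kcal/mol or less; of the 116 pairs whose gap is called in electronic energy, the order in the zero-point-corrected energy is the same in 110, the reverse in none and too close to call in 6; the count takes in this pair too.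

As for a further pair of this class, the gap in electronic energy carries over to the zero-point-corrected energy as it is, within 0.4 kcal/mol in eight cases of ten; a barrier by itself moves by 1.3 kcal/mol in the median, at least twice as far as a gap (0.2 kcal/mol); none of these numbers says how accurate the harmonic treatment is.

For this pair the gap's move is 0.3 kcal/mol: within the 0.4 kcal/mol that covers eight cases of ten; the cyclopentyl member has the lower barrier in electronic energy; in the zero-point-corrected energy the two are too close to call.

How often such an estimate holds was counted on some computed cases of the class; for further cases it may hold less often.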